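Question: for the ring closure between `CCC(C)=[N+]=[N-]` and `CC#COC`, how high is the barrier, and how does the number depend on the level at which it is evaluated?

Answer. Start from the structures as drawn, with labels `CC[C:6](C)=[N+:5]=[N-:3].CO[C:4]#[C:9]C>>CC[C@:6]1(C)[N:5]=[N:3][C:4](OC)=[C:9]1C`. In the diazo compound, C6 bears an ethyl group and a methyl group and is double-bonded to N5, which carries the formal positive charge. N3 is the terminal nitrogen and carries the formal negative charge. In the alkyne, C4 bears the methoxy group and C9 a methyl group.

The product `CC[C@:6]1(C)[N:5]=[N:3][C:4](OC)=[C:9]1C` contains a five-membered ring. To reach it, C6-C9 forms and N3-C4 forms, so the carbon end of the diazo unit joins the methyl-bearing alkyne carbon and the terminal nitrogen joins the methoxy-bearing one. In the drawn structures C6-N5 drops to a single bond. The triple bond between C4 and C9 is drawn as a double bond in the product. C6 ends up with four different neighbours and is a stereocentre in the product.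

At the saddle point the reacting atoms C6, N5, N3, C4 and C9 form a ring of five atoms. The saddle point and the minima on both sides of it were optimised at B3LYP-D3(BJ)/def2-SVP in the gas phase; every other level enters as a single point on those geometries.

Two things are open. How high is the barrier at the geometry's own level, and what does the step release? What do the other two levels give on the same set of geometries?

A convention comes before the energies: unless something else is named, an energy here is an electronic energy at B3LYP-D3(BJ)/def2-SVP in the gas phase, and a barrier is counted from the complex of the two partners. For the climb from the complex, the calculation finds a barrier in electronic energy above the complex of the two partners at B3LYP-D3(BJ)/def2-SVP in the gas phase that comes to 17.2 kcal/mol. Across the whole step it gives a reaction energy in electronic energy between the minima at the two ends of the path at B3LYP-D3(BJ)/def2-SVP in the gas phase that comes to -60.7 kcal/mol.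

Next, the level that keeps the same family name and has another basis set. The single points there yield a barrier in electronic energy above the complex of the two partners at B3LYP/6-31G(d)//B3LYP-D3(BJ)/def2-SVP in the gas phase that comes to 20.0 kcal/mol. Set against the geometry's own level, in electronic energy in the gas phase, the change from B3LYP-D3(BJ)/def2-SVP to B3LYP/6-31G(d)//B3LYP-D3(BJ)/def2-SVP raises the barrier, counted from the complex of the two partners, by 2.8 kcal/mol. The ends of the path are separated by a reaction energy in electronic energy between the minima at the two ends of the path at B3LYP/6-31G(d)//B3LYP-D3(BJ)/def2-SVP in the gas phase that comes to -60.1 kcal/mol.

Then the remaining level, which shares its basis set with the optimisation. Here the result is a barrier in electronic energy above the complex of the two partners at ωB97X-D/def2-SVP//B3LYP-D3(BJ)/def2-SVP in the gas phase that comes to 20.0 kcal/mol, and the step comes with a reaction energy in electronic energy between the minima at the two ends of the path at ωB97X-D/def2-SVP//B3LYP-D3(BJ)/def2-SVP in the gas phase that comes to -67.4 kcal/mol. As for the shift, in electronic energy in the gas phase, the change from B3LYP-D3(BJ)/def2-SVP to ωB97X-D/def2-SVP//B3LYP-D3(BJ)/def2-SVP raises the barrier, counted from the complex of the two partners, by 2.8 kcal/mol.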